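How high is the barrier of the step `CO/[CH:2]=[CH:1]/[CH:6]=[CH2:5].O=[N+]([O-])[C:7]1=[CH:8]CCC1>>CO[C@H:2]1[CH:1]=[CH:6][CH2:5][C@:7]2([N+](=O)[O-])CCC[C@H:8]12` at each level of theory available here, and how far does each level stand from the level at which the geometry was found?

Two bonds have to be made, C5-C7 and C2-C8, and no bond has to break outright. As drawn, C1-C2, C5-C6 and C7-C8 each drop to a single bond, and C6-C1 rises to a double bond. C2 carries the methoxy group and C7 the nitro group, and C7 and C8 both belong to a five-membered ring. At the saddle point the reacting atoms form a ring of six atoms. The step drawn here, read from left to right, is a Diels-Alder reaction. The group on the reacting carbon of the ring sits under the diene's two inner atoms, and the ring that holds the reacting double bond points away from them.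

The saddle point and the minima on both sides were optimised at B3LYP-D3(BJ)/def2-SVP, and every other level is a single point on those geometries. What barrier does each level give? What reaction energy does each level give? By how much does each barrier differ from the barrier at the geometry's own level?

Energies need a convention. The setting, unless another is named: electronic energy, B3LYP-D3(BJ)/def2-SVP, the gas phase, with a barrier measured from the separated molecules. How high does the saddle point stand at the geometry's own level? The calculation arrives at a 9.7 kcal/mol barrier above the separated molecules, in electronic energy at B3LYP-D3(BJ)/def2-SVP in the gas phase. And on the single points? The first single point yields an 8.0 kcal/mol barrier above the separated molecules, in electronic energy at PBE0-D3(BJ)/def2-SVP//B3LYP-D3(BJ)/def2-SVP in the gas phase. The second single point yields a 12.7 kcal/mol barrier above the separated molecules, in electronic energy at PBE0-D3(BJ)/def2-TZVP//B3LYP-D3(BJ)/def2-SVP in the gas phase. From the third comes a 13.4 kcal/mol barrier above the separated molecules, in electronic energy at ωB97X-D/def2-SVP//B3LYP-D3(BJ)/def2-SVP in the gas phase. From the fourth comes a 16.6 kcal/mol barrier above the separated molecules, in electronic energy at ωB97M-V/def2-TZVP//B3LYP-D3(BJ)/def2-SVP in the gas phase. The fifth single point closes the series with a 15.7 kcal/mol barrier above the separated molecules, in electronic energy at M06-2X/def2-TZVP//B3LYP-D3(BJ)/def2-SVP in the gas phase.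

Now the reaction energies, in the same order of levels. The geometry's own level has a reaction energy that comes to -40.5 kcal/mol between the separate, relaxed molecules of the two sides, in electronic energy at B3LYP-D3(BJ)/def2-SVP in the gas phase. The first single point has a reaction energy that comes to -49.3 kcal/mol between the separate, relaxed molecules of the two sides, in electronic energy at PBE0-D3(BJ)/def2-SVP//B3LYP-D3(BJ)/def2-SVP in the gas phase. The second has a reaction energy that comes to -41.6 kcal/mol between the separate, relaxed molecules of the two sides, in electronic energy at PBE0-D3(BJ)/def2-TZVP//B3LYP-D3(BJ)/def2-SVP in the gas phase. Next comes a reaction energy that comes to -48.0 kcal/mol between the separate, relaxed molecules of the two sides, in electronic energy at ωB97X-D/def2-SVP//B3LYP-D3(BJ)/def2-SVP in the gas phase. The fourth single point yields a reaction energy that comes to -43.0 kcal/mol between the separate, relaxed molecules of the two sides, in electronic energy at ωB97M-V/def2-TZVP//B3LYP-D3(BJ)/def2-SVP in the gas phase. The series ends with a reaction energy that comes to -39.4 kcal/mol between the separate, relaxed molecules of the two sides, in electronic energy at M06-2X/def2-TZVP//B3LYP-D3(BJ)/def2-SVP in the gas phase.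

That leaves the shifts of the barrier, again level by level and in the same order. For the first single point, set against B3LYP-D3(BJ)/def2-SVP, PBE0-D3(BJ)/def2-SVP//B3LYP-D3(BJ)/def2-SVP lowers the barrier, counted from the separated molecules, by 1.7 kcal/mol; both barriers are in electronic energy in the gas phase. For the second, set against B3LYP-D3(BJ)/def2-SVP, PBE0-D3(BJ)/def2-TZVP//B3LYP-D3(BJ)/def2-SVP raises the barrier, counted from the separated molecules, by 3.0 kcal/mol; both barriers are in electronic energy in the gas phase. For the third, set against B3LYP-D3(BJ)/def2-SVP, ωB97X-D/def2-SVP//B3LYP-D3(BJ)/def2-SVP raises the barrier, counted from the separated molecules, by 3.7 kcal/mol; both barriers are in electronic energy in the gas phase. For the fourth, set against B3LYP-D3(BJ)/def2-SVP, ωB97M-V/def2-TZVP//B3LYP-D3(BJ)/def2-SVP raises the barrier, counted from the separated molecules, by 6.9 kcal/mol; both barriers are in electronic energy in the gas phase. For the fifth, set against B3LYP-D3(BJ)/def2-SVP, M06-2X/def2-TZVP//B3LYP-D3(BJ)/def2-SVP raises the barrier, counted from the separated molecules, by 6.0 kcal/mol; both barriers are in electronic energy in the gas phase.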